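The reacting atoms of `[H]/N=C(\C)[N:8](C)[O:3][CH3:7]>>[H]/N=C(\C)[N+:8](C)([O-:3])[CH3:7]` stand in one open-chain molecule: N8 bears a methyl group, the carbon of an amidine unit and O3, while O3 bears N8 and the methyl carbon C7. Sorted by what happens to the bonds, this step stands with steps that start from one molecule, from two public data sets, recomputed alike, in which likewise a carbon-nitrogen bond forms and a carbon-oxygen bond breaks. For the class it counts which bonds change and which of them share an atom, nothing else in the molecule; no member has more than 10 non-hydrogen atoms. The reactant is an amidine with a methoxy group on nitrogen. Its central carbon carries a methyl group, a double bond to an imine nitrogen that bears a hydrogen, and a single bond to N8. N8 is neutral and has three single bonds; O3 is neutral and has two, and C7 carries three hydrogens. No second molecule takes part. C7 changes partner: C7-O3 breaks and C7-N8 forms in the same step, so the methyl group on oxygen ends up on the neighbouring nitrogen. The new bond C7-N8 gives N8 four bonds, to two methyl groups, the amidine carbon and O3, and a formal positive charge. O3 is left bonded to N8 alone and bears a formal negative charge. The product is an amine oxide, neutral overall. Counted from the minimum at the reactant end of the path: electronic energies, gas phase, geometries from B3LYP-D3(BJ)/def2-SVP throughout. This step's barrier reads 76.7 kcal/mol at B3LYP-D3(BJ)/def2-SVP and 75.3 kcal/mol at ωB97M-V/def2-TZVP, a move by -1.4 kcal/mol. Of its class 120 steps are computed alike: for them that move has a median of -0.6 kcal/mol, and eight of ten lie between -2.1 kcal/mol and +3.6 kcal/mol: this step lies inside that span. The class's median move, -0.6 kcal/mol, is smaller than the allowance, so it is the allowance that counts; what carries over to a next step computed alike is the barrier at B3LYP-D3(BJ)/def2-SVP plus the class's median, with an allowance of 4.2 kcal/mol, as an estimate of the barrier at ωB97M-V/def2-TZVP: in the class itself that held for eight of ten or more of the steps. 1.4 kcal/mol is this step's miss with nothing added, 0.8 kcal/mol its miss with the median added (76.7 kcal/mol gives 76.1 kcal/mol, against 75.3 kcal/mol at ωB97M-V/def2-TZVP); the second is within the allowance. The 120 steps counted include this step.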